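`Cc1ccc([C:6](=[O:1])[SiH3:4])cc1`

The carbon C6 of the reactant `Cc1ccc([C:6](=[O:1])[SiH3:4])cc1` bears a doubly bonded oxygen, O1, a silyl group through Si4, and a para-methylphenyl ring. The molecule on the other side of the arrow is `Cc1ccc([C:6][O:1][SiH3:4])cc1`. The step drawn here, read from left to right, is a 1,2-shift of silicon from carbon to oxygen in an acylsilane. The reactant is a single neutral molecule in which C6 is the carbonyl carbon and the silicon atom Si4 carries three hydrogens. The product is again a single neutral molecule, and both sides hold the same atoms. In the product O1 stands between C6 and Si4, and C6 is a carbene carbon: as drawn it bears no hydrogen and has two bonds, one to the ring and one to O1. The new bond on the product side is Si4-O1. The bond Si4-C6 is lost. C6-O1 drops to a single bond. Read atom by atom, C6 has three neighbours in the reactant and two in the product, while O1 has one neighbour in the reactant and two in the product. Si4 has four bonds on each side, and its one bond to a heavy atom ends at C6 in the reactant and at O1 in the product. Neither side carries a formal charge. The class is one in which one molecule becomes another; both reaction energies are differences between the reactant and the product, each at its lowest located minimum, product side less reactant side; everything here is at B3LYP-D3(BJ)/def2-SVP in the gas phase, the geometries and harmonic frequencies too. The correction of this step is -0.2 kcal/mol: its reaction energy is 32.7 kcal/mol in electronic energy and 32.5 kcal/mol with zero-point energy. Every vibration keeps some energy even at absolute zero, its zero-point energy; no molecule is gained or lost here, so the correction reflects stiffer or softer vibrations, not more or fewer of them. Class aside, over 14,077 computed steps in which one molecule becomes another, none larger than 26 non-hydrogen atoms, the median of the corrections is 0.0 kcal/mol and four in five fall between -0.9 kcal/mol and +1.8 kcal/mol; a step of an unknown class can go by its electronic reaction energy alone, give or take 1.8 kcal/mol. For the 105 steps counted in this class alone the correction has a median of -0.7 kcal/mol and spans -0.9 kcal/mol to -0.3 kcal/mol in four cases of five; this step's own correction lies over that range. The reaction energy with zero-point energy of a further step of this class is estimated by its electronic reaction energy less 0.7 kcal/mol, the margin being 0.4 kcal/mol (how far that range reaches from its median); what the margin covers is the correction's spread, not the error of a reaction energy. This step by the coarser rule: 32.7 kcal/mol unchanged, against 32.5 kcal/mol from the calculation, a gap of 0.2 kcal/mol, inside that rule's margin of 1.8 kcal/mol. The class's rule yields 32.7 kcal/mol less 0.7 kcal/mol, that is 32.0 kcal/mol, and leaves 0.5 kcal/mol to the computed 32.5 kcal/mol: outside the class's margin of 0.4 kcal/mol; of the two the rule by the count of molecules lands nearer.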